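Six atoms make up the ring in which the bonds change, and the step as drawn is `CO[C:2]1=[CH:8][CH:4]=[CH:5]CC1.CN(C)C(=O)[C:7]#[CH:6]>>CO[C@@:2]12CC[C@@H:5]([CH:4]=[CH:8]1)[CH:6]=[C:7]2C(=O)N(C)C`. Going round that ring, C2 carries the methoxy group, C5 carries one hydrogen, C7 carries the dimethylamide group, and C6 is the alkyne end that bears a hydrogen. Two bonds form, C2-C7 and C5-C6. In the same step C8-C4 rises to a double bond, while C2-C8 and C4-C5 each drop to a single bond. The triple bond C7-C6 ends as a double bond. C2 and C5 become the two bridgeheads of the product, linked by three bridges of two carbons each: C8-C4, C7-C6 and the pair of methylene groups.

How high does the step stand above the two separate molecules? How much does that figure move as the kind of energy changes, and where does the step end up?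

As drawn, from left to right, this step is a Diels-Alder reaction with an alkyne as the dienophile. Turning an acyl group about its bond to the alkyne carbon can give more than one saddle point, and only one of them is given here, so its barrier is not shown to be the lowest; a check of eight reactions of amide, aldehyde, trifluoromethyl ketone and diester alkynes (b3lyp-d3bj with def2-svp, up to five starts each) found two to four, the two lowest about the same in height on six, close on two.

What follows is electronic energy at ωB97M-V/def2-TZVP on geometries from B3LYP-D3(BJ)/def2-SVP in the gas phase, with each barrier counted from the separated molecules, wherever nothing else is named. The two molecules have to clear a barrier of 18.3 kcal/mol at ωB97M-V/def2-TZVP//B3LYP-D3(BJ)/def2-SVP in the gas phase, in electronic energy, above the separated molecules. With the vibrations brought in, the step carries a barrier of 19.4 kcal/mol at ωB97M-V/def2-TZVP//B3LYP-D3(BJ)/def2-SVP in the gas phase, in electronic energy with zero-point energy, above the separated molecules. Next comes a barrier of 18.9 kcal/mol at ωB97M-V/def2-TZVP//B3LYP-D3(BJ)/def2-SVP in the gas phase, in enthalpy, above the separated molecules.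

What happens to the figure once the count moves from energy to free energy? The step now carries a barrier of 32.9 kcal/mol at ωB97M-V/def2-TZVP//B3LYP-D3(BJ)/def2-SVP in the gas phase, in free energy (harmonic, 1 atm), above the separated molecules. Treating the low modes after Grimme gives a barrier of 33.6 kcal/mol at ωB97M-V/def2-TZVP//B3LYP-D3(BJ)/def2-SVP in the gas phase, in free energy (low modes after Grimme, 1 atm), above the separated molecules.

One choice remains open, and a synthetic chemist works with dissolved reagents. For dissolved species, the standard state is the fixed concentration at which each one is taken when its free energy is quoted. On the molar standard state, the harmonic treatment gives a barrier of 31.0 kcal/mol at ωB97M-V/def2-TZVP//B3LYP-D3(BJ)/def2-SVP in the gas phase, in free energy (harmonic, 1 M), above the separated molecules. The Grimme treatment on that same standard state gives a barrier of 31.7 kcal/mol at ωB97M-V/def2-TZVP//B3LYP-D3(BJ)/def2-SVP in the gas phase, in free energy (low modes after Grimme, 1 M), above the separated molecules. Set beside the electronic energy at the geometry level, the barrier, counted from the separated molecules, rises by 13.4 kcal/mol when free energy (low modes after Grimme, 1 M) takes the place of electronic energy at B3LYP-D3(BJ)/def2-SVP in the gas phase.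

That leaves the far end of the path, the bridged product. The step has a -43.3 kcal/mol reaction energy at ωB97M-V/def2-TZVP//B3LYP-D3(BJ)/def2-SVP in the gas phase, in electronic energy, between the minima at the two ends of the path. The geometry method gives a -39.3 kcal/mol reaction energy at B3LYP-D3(BJ)/def2-SVP in the gas phase, in electronic energy, between the minima at the two ends of the path.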